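`C[BH-:8](C)[O+:3]=[CH2:4]`

Boron B8 carries two methyl groups and the hydrogen H8 and is bound to O3, and O3 is double-bonded to C4, a bare methylene end. The drawing puts a minus on B8 and a plus on O3. The step as drawn: `C[BH-:8](C)[O+:3]=[CH2:4]>>C[B:8](C)[O:3][CH3:4]`. The step drawn here, read from left to right, is a hydride shift from boron to carbon in the Lewis adduct of a borane and a carbonyl compound. H8 has to go from B8 to C4: the H8-C4 bond forms, the B8-H8 bond breaks, and C4-O3 drops to a single bond. The formal charges are gone on the right-hand side.

What would one expect from the structures alone? The forecaster reasoned that coordination of oxygen to boron made the unsubstituted methylene carbon a potent hydride acceptor. It reasoned that the boron-hydrogen bond was already loosened and hydridic, and that little energy would be needed to begin its cleavage. The forecaster argued that both features would favour the shift. The main price was expected to be the partial loss of the charge separation in the adduct. For the overall change, the forecaster reasoned that a carbon-oxygen pi bond and a weak boron-hydrogen bond would be traded for a strong covalent boron-oxygen bond and a carbon-hydrogen bond. It judged that exchange, with the formal charges vanishing, to be a gain in energy.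

Now a number for the climb. What follows is electronic energy at ωB97M-V/def2-TZVP on geometries from B3LYP-D3(BJ)/def2-SVP in the gas phase wherever nothing else is named, with each barrier counted from the reactant at its lowest located minimum. The calculation has a 10.8 kcal/mol barrier in electronic energy above the reactant at its lowest located minimum at ωB97M-V/def2-TZVP//B3LYP-D3(BJ)/def2-SVP in the gas phase. The blind forecast of 12.0 kcal/mol for the barrier in electronic energy above the reactant at its lowest located minimum at ωB97M-V/def2-TZVP//B3LYP-D3(BJ)/def2-SVP in the gas phase was 1.2 kcal/mol too high, which counts as a hit.

From where is the climb counted? Starting at the minimum at the reactant end of the path, the computed value is a 10.8 kcal/mol barrier in electronic energy above the minimum at the reactant end of the path at ωB97M-V/def2-TZVP//B3LYP-D3(BJ)/def2-SVP in the gas phase.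

Next, the level of theory. With the saddle point and the minima on both sides kept as optimised at B3LYP-D3(BJ)/def2-SVP, the barrier in electronic energy above the reactant at its lowest located minimum in the gas phase comes to 11.2 kcal/mol at B3LYP-D3(BJ)/def2-SVP, 9.1 kcal/mol at PBE0-D3(BJ)/def2-TZVP, 10.6 kcal/mol at ωB97X-D/6-311+G(d,p), 11.9 kcal/mol at ωB97X-D/def2-SVP and 10.8 kcal/mol at ωB97M-V/def2-TZVP. Worth noting each shift against the geometry's own level. Going from B3LYP-D3(BJ)/def2-SVP to PBE0-D3(BJ)/def2-TZVP//B3LYP-D3(BJ)/def2-SVP, in electronic energy in the gas phase, lowers the barrier, counted from the reactant at its lowest located minimum, by 2.1 kcal/mol. For the other two functional and basis pairs, going from B3LYP-D3(BJ)/def2-SVP to ωB97X-D/6-311+G(d,p)//B3LYP-D3(BJ)/def2-SVP, in electronic energy in the gas phase, moves the barrier, counted from the reactant at its lowest located minimum, by 0.6 kcal/mol, which counts as about the same, and going from B3LYP-D3(BJ)/def2-SVP to ωB97X-D/def2-SVP//B3LYP-D3(BJ)/def2-SVP, in electronic energy in the gas phase, moves the barrier, counted from the reactant at its lowest located minimum, by 0.7 kcal/mol, which counts as about the same.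

Solvent models go last. For one solvent, going from the gas phase to a conductor-like polarizable continuum model of toluene at B3LYP-D3(BJ)/def2-SVP, in electronic energy, raises the barrier, counted from the reactant at its lowest located minimum, by 1.6 kcal/mol, and going from the gas phase to the SMD (solvation model based on density) continuum model of toluene at B3LYP-D3(BJ)/def2-SVP, in electronic energy, moves the barrier, counted from the reactant at its lowest located minimum, by 0.9 kcal/mol, which counts as about the same. For the other solvent, going from the gas phase to a conductor-like polarizable continuum model of acetonitrile at B3LYP-D3(BJ)/def2-SVP, in electronic energy, raises the barrier, counted from the reactant at its lowest located minimum, by 2.8 kcal/mol, and going from the gas phase to the SMD (solvation model based on density) continuum model of acetonitrile at B3LYP-D3(BJ)/def2-SVP, in electronic energy, raises the barrier, counted from the reactant at its lowest located minimum, by 2.9 kcal/mol.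

Where does the step lead? The path ends with a reaction energy in electronic energy between the minima at the two ends of the path at ωB97M-V/def2-TZVP//B3LYP-D3(BJ)/def2-SVP in the gas phase that comes to -52.3 kcal/mol. The geometry's own level has a reaction energy in electronic energy between the minima at the two ends of the path at B3LYP-D3(BJ)/def2-SVP in the gas phase that comes to -52.4 kcal/mol. The separate molecules show a reaction energy in electronic energy between the separate, relaxed molecules of the two sides at ωB97M-V/def2-TZVP//B3LYP-D3(BJ)/def2-SVP in the gas phase that comes to -52.3 kcal/mol. The blind forecast of -38.0 kcal/mol for the reaction energy in electronic energy between the separate, relaxed molecules of the two sides at ωB97M-V/def2-TZVP//B3LYP-D3(BJ)/def2-SVP in the gas phase was 14.3 kcal/mol too high.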